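Which groups sit on the reacting atoms? In `C[C:8](=O)[C:6](C)(C)[CH2:9]N>>C[C:6](C)=[CH:9]N.C[CH:8]=O`, C6 is a carbon with four carbon neighbours: two methyl groups, C8 and C9. C8 is the carbonyl carbon, with its doubly bonded oxygen and a methyl group. C9 is a methylene carbon that carries the amino group, and H9 is one of its two hydrogens. A class here gathers steps in which the same bonds change; in this step a carbon-hydrogen bond forms, a carbon-carbon bond breaks, a carbon-hydrogen bond breaks and a carbon-carbon single bond becomes a double bond; its fellow members are steps that start from one molecule, from two public data sets, recomputed here. The class takes in which changing bonds share an atom and leaves out all else in a structure; in size the members go up to 10 non-hydrogen atoms.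

What is the starting molecule? It is one open-chain amino ketone, and C6 is the carbon that links its carbonyl carbon to its amine carbon.

Which bonds change, and between which atoms? C9-H9 breaks and C8-H9 forms, so H9 passes from C9 to C8. C6-C8 breaks, and that parts the molecule in two. C6-C9 rises to a double bond. At the saddle point the reacting atoms C6, C8, C9 and H9 form a ring of four atoms.

What comes out? `C[C:6](C)=[CH:9]N` is an enamine: its new double bond joins C6, now bearing only its two methyl groups besides, to C9, now bearing the amino group and one hydrogen. `C[CH:8]=O` is acetaldehyde: C8 now bears the former H9 beside its methyl group and its oxygen.

Electronic energies in the gas phase, barriers from the minimum at the reactant end of the path; both levels on geometries from B3LYP-D3(BJ)/def2-SVP.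

The barrier of this step: 65.6 kcal/mol at M06-2X/def2-TZVP; 65.5 kcal/mol at ωB97M-V/def2-TZVP; the move, -0.1 kcal/mol. For that change the class's median is +0.2 kcal/mol over 309 steps computed alike; eight of ten lie between -1.6 kcal/mol and +1.3 kcal/mol; this step lies inside that span. In the median the class hardly moves, by +0.2 kcal/mol: what matters is the allowance; the barrier at ωB97M-V/def2-TZVP of a next step computed alike is estimated by its barrier at M06-2X/def2-TZVP with the class's median added, give or take 1.8 kcal/mol: the sum lay that near in eight of ten or more of the steps counted. This step's own barriers, 65.6 kcal/mol at M06-2X/def2-TZVP and 65.5 kcal/mol at ωB97M-V/def2-TZVP, differ by 0.1 kcal/mol; with the median added the sum reads 65.8 kcal/mol and misses by 0.3 kcal/mol: within the allowance; on this step the median added makes the miss larger, not smaller. The 309 steps counted include this step.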